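`C/[N+:2]([O-:3])=[CH:9]/c1ccccc1F.C[C:5]1=[CH:7]C1`

Student: Where on its path does this reaction reach its transition state, and how high does it stand?

Tutor: Start with the ring of five atoms in which the bonds change: C9, N2 and O3 belong to one partner, C5 and C7 to the other. The reaction as drawn is `C/[N+:2]([O-:3])=[CH:9]/c1ccccc1F.C[C:5]1=[CH:7]C1>>C[N:2]1[O:3][C@:5]2(C)C[C@@H:7]2[C@H:9]1c1ccccc1F`. As drawn, from left to right, this step is a 1,3-dipolar cycloaddition of a nitrone to an alkene. The ring that holds the reacting double bond sits under the dipole's middle atom, and the group on that ring's reacting carbon points away from that atom.

Let us read the partners one at a time. In `C/[N+:2]([O-:3])=[CH:9]/c1ccccc1F`, a double bond joins N2 and C9. N2 carries a methyl group and a formal positive charge, and it is also bonded to O3, which carries a formal negative charge. C9 carries one hydrogen and a benzene ring with a fluorine on the carbon next to the point of attachment. The other partner is `C[C:5]1=[CH:7]C1`, a three-membered ring of carbon atoms. Its double bond joins C5 and C7. C5 carries a methyl group, C7 carries one hydrogen, and the third ring carbon is a methylene group bonded to both.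

The drawn product is `C[N:2]1[O:3][C@:5]2(C)C[C@@H:7]2[C@H:9]1c1ccccc1F`. Two bonds form, C9-C7 and O3-C5. C9-N2 drops to a single bond, and C7-C5 drops to a single bond. N2, O3, C5, C7 and C9 now stand in a closed ring, and the methylene carbon stays bonded to C5 and C7.

Now to the path itself. The level is B3LYP-D3(BJ)/def2-SVP in the gas phase, the energies are given in electronic energy and a barrier is counted from the complex of the two partners, unless something else is named. The bond orders are of Wiberg's kind, in the IAO basis and the charges are IAO charges. The atoms to watch are the two pairs that end up bonded, C9 with C7 and O3 with C5. In the calculation, the point at 2% of the stretch of the path in which the bonds change has an electronic energy at B3LYP-D3(BJ)/def2-SVP in the gas phase of 6.5 kcal/mol above the complex of the two partners, with 2.71 Å for C9-C7 (bond order 0.05), 2.58 Å for O3-C5 (0.06).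

Now your question: where does the transition state lie? The transition state is reached at 42% of the stretch of the path in which the bonds change. How high does it stand? The calculation puts there a 13.8 kcal/mol barrier in electronic energy above the complex of the two partners at B3LYP-D3(BJ)/def2-SVP in the gas phase. Beside that stands a 15.7 kcal/mol barrier in electronic energy above the complex of the two partners at ωB97M-V/def2-TZVP//B3LYP-D3(BJ)/def2-SVP in the gas phase.

How far have the forming bonds C9-C7 and O3-C5 come at that saddle point? At the transition state the two forming bonds stand, on average, at 31% of their change in bond order; under 40% counts as early and over 60% as late, so it is early; the per cent of the stretch measures something else, the place on the way. Along the path the bonds change in one stage.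

Look once again at C9-C7 and O3-C5: the point at 99% of the stretch of the path in which the bonds change has an electronic energy at B3LYP-D3(BJ)/def2-SVP in the gas phase of 27.4 kcal/mol below the complex of the two partners, with 1.58 Å for C9-C7 (bond order 0.94), 1.52 Å for O3-C5 (0.89). At 99% of that stretch the path is not yet at its end: the energy there lies 9.7 kcal/mol above the minimum at the product end of the path. For the whole step the calculation gives a reaction energy of -37.1 kcal/mol in electronic energy between the minima at the two ends of the path at B3LYP-D3(BJ)/def2-SVP in the gas phase.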